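The bonds we have to make and break stand in this drawing: `c1cc([C:5]([C:3]2=[C:8]([CH3:4])CCCC2)=[O:9])ccn1>>c1cc(/[C:5](=[C:3]2\CCCC[C:8]2=[CH2:4])[OH:9])ccn1`. H4-C4 breaks and H4-O9 forms. As drawn, from left to right, this step is a [1,5] sigmatropic shift of hydrogen from a methyl group, cis to the carbonyl group, to the oxygen of an enone or enal, giving a dienol.

Let us walk round the left-hand structure. C4 is the methyl carbon on C8, C8 is double-bonded to C3, C3 carries the carbonyl carbon C5, and C5 holds O9 and the pyridine ring. C3 and C8 belong to a six-membered carbocycle. Reading across to the right-hand structure, C4-C8 rises to a double bond, C3-C5 rises to a double bond, C8-C3 drops to a single bond and C5-O9 drops to a single bond.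

The saddle point and the minima on both sides are optimised at B3LYP-D3(BJ)/def2-SVP in the gas phase, and every other level is a single point on those structures. What is open? How high is the barrier to carrying H4 across to O9, where does the product lie against the reactant, and how far do these two numbers differ from level to level?

What follows is electronic energy at B3LYP-D3(BJ)/def2-SVP in the gas phase, with each barrier counted from the reactant at its lowest located minimum, wherever nothing else is named. Carrying H4 from C4 to O9 meets a barrier of 29.3 kcal/mol at B3LYP-D3(BJ)/def2-SVP in the gas phase, in electronic energy, above the reactant at its lowest located minimum. The dienol on the right comes with a 15.4 kcal/mol reaction energy at B3LYP-D3(BJ)/def2-SVP in the gas phase, in electronic energy, between the reactant and the product, each at its lowest located minimum.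

Now we walk through the other levels, and we begin by taking the dispersion term away. That leaves B3LYP/def2-SVP, where the calculation finds a barrier of 28.9 kcal/mol at B3LYP/def2-SVP//B3LYP-D3(BJ)/def2-SVP in the gas phase, in electronic energy, above the reactant at its lowest located minimum. For the step from reactant to product, this single point shows a 15.3 kcal/mol reaction energy at B3LYP/def2-SVP//B3LYP-D3(BJ)/def2-SVP in the gas phase, in electronic energy, between the reactant and the product, each at its lowest located minimum. At B3LYP-D3(BJ)/def2-SVP, in electronic energy, the D3(BJ) dispersion term moves the barrier, counted from the reactant at its lowest located minimum, by 0.4 kcal/mol: the two values count as about the same.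

Next we hold on to the basis set and turn to another functional, PBE0-D3(BJ)/def2-SVP. The saddle point comes out with a barrier of 27.7 kcal/mol at PBE0-D3(BJ)/def2-SVP//B3LYP-D3(BJ)/def2-SVP in the gas phase, in electronic energy, above the reactant at its lowest located minimum. The product side shows a 14.8 kcal/mol reaction energy at PBE0-D3(BJ)/def2-SVP//B3LYP-D3(BJ)/def2-SVP in the gas phase, in electronic energy, between the reactant and the product, each at its lowest located minimum. Going from B3LYP-D3(BJ)/def2-SVP to PBE0-D3(BJ)/def2-SVP//B3LYP-D3(BJ)/def2-SVP, in electronic energy in the gas phase, lowers the barrier, counted from the reactant at its lowest located minimum, by 1.6 kcal/mol.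

The last level on the board brings another functional and another basis set. Here the saddle point carries a barrier of 32.4 kcal/mol at M06-2X/def2-TZVP//B3LYP-D3(BJ)/def2-SVP in the gas phase, in electronic energy, above the reactant at its lowest located minimum. The product side comes to a 13.1 kcal/mol reaction energy at M06-2X/def2-TZVP//B3LYP-D3(BJ)/def2-SVP in the gas phase, in electronic energy, between the reactant and the product, each at its lowest located minimum. Going from B3LYP-D3(BJ)/def2-SVP to M06-2X/def2-TZVP//B3LYP-D3(BJ)/def2-SVP, in electronic energy in the gas phase, raises the barrier, counted from the reactant at its lowest located minimum, by 3.1 kcal/mol.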